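State which bonds change in the following step and how its barrier stands in its class. In the reactant `CC(C)/[CH:5]=[CH:4]/[CH2:8][N+:2](C)(C)[O-:7]`, N2 carries two methyl groups and O7, with a formal positive charge on N2 and a formal negative charge on O7. C8 is a methylene group joining N2 to C4, C4 is doubly bonded to C5, and C5 carries an isopropyl group and one hydrogen. The product is `CC(C)[C@H:5]([CH:4]=[CH2:8])[O:7][N:2](C)C`. As drawn, from left to right, this step is a [2,3]-Meisenheimer rearrangement of an allylic amine oxide. In the product, O7 stands between N2 and C5, and neither N2 nor O7 carries a formal charge. C5 is a stereocentre in the product, drawn as one configuration, with O7, C4, the isopropyl group and one hydrogen on it. C4 and C8 make up a vinyl group, in which C8 is a terminal methylene group. C5-O7 forms and C8-N2 breaks. C5-C4 drops to a single bond, and C4-C8 rises to a double bond. The geometries are those optimised in the gas phase, and a solvent model enters by single-point energies on them; barriers are told in electronic energy, at B3LYP-D3(BJ)/def2-SVP; each barrier stands above the reactant at its lowest located minimum. For this step the calculation gives a barrier of 16.2 kcal/mol in a conductor-like polarizable continuum model of acetonitrile and of 14.9 kcal/mol in the SMD (solvation model based on density) continuum model of acetonitrile; that makes a shift of -1.3 kcal/mol. In the class as counted, 89 steps, the same change of model shifts the barrier by -1.0 kcal/mol in the median, and by -1.5 kcal/mol to -0.8 kcal/mol in eight of ten; this step, itself counted, lies within that span. As for a further step of this class, the barrier in the SMD model of acetonitrile is estimated as the one in the conductor-like model of acetonitrile less 1.0 kcal/mol; that estimate has a margin of 0.5 kcal/mol (so far does the span reach from its median); the margin takes up the spread of the shift: how near a continuum model comes to a real solvent is another matter. On the present step 16.2 kcal/mol less 1.0 kcal/mol comes out at 15.2 kcal/mol; the barrier computed in the SMD model of acetonitrile is 14.9 kcal/mol, and that leaves 0.3 kcal/mol, inside the margin; the barrier in the conductor-like model of acetonitrile, left as it is, lies 1.3 kcal/mol from the value computed in the SMD model of acetonitrile. On the same geometries the more reliable ωB97M-V/def2-TZVP puts this step's gas-phase barrier 11.3 kcal/mol higher than B3LYP-D3(BJ)/def2-SVP does.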